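`O=C(C(F)(F)F)[C:2](/[CH:9]=[CH:4]/CCC[CH:5]=[CH2:1])=[CH2:3]`

A: Start with the reactant. C2 carries the trifluoroacetyl group and a double bond to the methylene end C3, and a single bond joins it to C9. C9 is double-bonded to C4, and C4 carries a chain of three methylene groups that ends at C5. C5 is double-bonded to the methylene end C1.

B: Write out the step.

A: The step is `O=C(C(F)(F)F)[C:2](/[CH:9]=[CH:4]/CCC[CH:5]=[CH2:1])=[CH2:3]>>O=C(C(F)(F)F)[C:2]1=[CH:9][C@@H:4]2CCC[C@H:5]2[CH2:1][CH2:3]1`. The step drawn here, read from left to right, is an intramolecular Diels-Alder reaction.

B: Which bonds change?

A: Two bonds form, C4-C5 and C3-C1. C2-C3 drops to a single bond, C4-C9 drops to a single bond, C5-C1 drops to a single bond, and C9-C2 rises to a double bond. The product has a six-membered ring fused to a five-membered ring.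

B: What would one expect from the structures alone?

A: The forecaster reasoned that the trifluoroacetyl group would pull hardest on C3. It expected the unsubstituted end C1 to be the more electron-rich partner. The forecaster concluded that C3-C1 would change before C4-C5. The short tether should hold C4-C5 back. The forecaster expected one stage with no intermediate.

B: And how would the height and the position of the saddle point come out?

A: The transition state should be central, with the bonds partly formed. The forecaster argued that the unactivated alkene would gain little from the electron-poor diene. The tether should ease the barrier, and closing the five-membered ring should add to it.

B: Which energies and bond orders do we use from here on?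

A: Unless something else is named, an energy here is an electronic energy at B3LYP-D3(BJ)/def2-SVP in the gas phase and a barrier is counted from the minimum at the reactant end of the path. As for the bonds, by bond order is meant the Wiberg bond order in the IAO basis.

B: Where do C4-C5 and C3-C1 stand on the way up?

A: 26% into the stretch of the path in which the bonds change, the electronic energy at B3LYP-D3(BJ)/def2-SVP in the gas phase stands at 11.3 kcal/mol above the minimum at the reactant end of the path; C4-C5 is 2.53 Å long (bond order 0.11), C3-C1 is 2.43 Å long (0.17).

B: Where does the transition state lie?

A: 45% of the stretch of the path in which the bonds change lies before the transition state. As to its position, the blind forecast that the transition state would be central does not hold: judged by how far the bond changes have come at the transition state, 34% on average (under 40% early, over 60% late), the transition state is early; the per cent of the stretch says where it lies on the way, which is another measure.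

B: How high is it?

A: The calculation gives a 20.2 kcal/mol barrier above the minimum at the reactant end of the path, in electronic energy at ωB97M-V/def2-TZVP//B3LYP-D3(BJ)/def2-SVP in the gas phase. Beside it stands a 14.4 kcal/mol barrier above the minimum at the reactant end of the path, in electronic energy at B3LYP-D3(BJ)/def2-SVP in the gas phase. The blind forecast of 26.0 kcal/mol for the barrier in electronic energy above the minimum at the reactant end of the path at B3LYP-D3(BJ)/def2-SVP in the gas phase came out 11.6 kcal/mol too high.

B: What do C4-C5 and C3-C1 show beyond the transition state?

A: 51% into the stretch of the path in which the bonds change, the electronic energy at B3LYP-D3(BJ)/def2-SVP in the gas phase stands at 13.8 kcal/mol above the minimum at the reactant end of the path; C4-C5 is 2.30 Å long (bond order 0.34), C3-C1 is 2.10 Å long (0.51). From the point at 51% of that stretch the energy has 48.4 kcal/mol yet to fall to the minimum at the product end of the path. The step has a reaction energy that comes to -34.6 kcal/mol between the minima at the two ends of the path, in electronic energy at B3LYP-D3(BJ)/def2-SVP in the gas phase.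

B: And the stages of the path?

A: The blind forecast that the path would run in one stage holds: along the path the bonds change in one stage. On the sequence, the forecast that C3-C1 would change before C4-C5 along the path has the numbers leaning for it: they put C3-C1 ahead, though not by enough on every measure for a firm call.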